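`c1ccc([CH:9]=[N+:4]=[N-:2])cc1.FC(F)[C:5]#[CH:1]`

Student: What changes in this reaction when the group on C5 of the alkyne is difluoromethyl in one case and cyanomethyl in the other?

Tutor: Only that group changes. Draw both reactions: the difluoromethyl member is `c1ccc([CH:9]=[N+:4]=[N-:2])cc1.FC(F)[C:5]#[CH:1]>>FC(F)[C:5]1=[CH:1][C@@H:9](c2ccccc2)[N:4]=[N:2]1`, and the cyanomethyl member is `c1ccc([CH:9]=[N+:4]=[N-:2])cc1.N#CC[C:5]#[CH:1]>>N#CC[C:5]1=[CH:1][C@H:9](c2ccccc2)[N:4]=[N:2]1`. The other molecule, `[N-]=[N+]=Cc1ccccc1`, is identical in the two.

Now look at where the group sits. It hangs on C5, one of the two carbons of the triple bond. Read the labels across the arrow: C9 joins C1 in the new bond C9-C1, and N2 joins C5 in the new bond N2-C5. Those two bonds form, and a ring of five atoms closes through C5, C1, C9, N4 and N2. The varied group sits directly on an atom that gains a bond, while C1, at the other end of the triple bond, carries a hydrogen.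

Some things are open. How high is the barrier for each member? Where along the path does each transition state stand? What charge sits on C5, the atom that bears the group, and on its neighbour C1?

Start with the energy. What follows is electronic energy at ωB97M-V/def2-TZVP on geometries from B3LYP-D3(BJ)/def2-SVP in the gas phase wherever nothing else is named, with each barrier counted from the separated molecules. Set the two members side by side: from the cyanomethyl member to the difluoromethyl member the barrier in electronic energy above the separated molecules at ωB97M-V/def2-TZVP//B3LYP-D3(BJ)/def2-SVP in the gas phase goes down by 1.8 kcal/mol, from 14.2 kcal/mol to 12.4 kcal/mol.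

Now the transition states. For these, by bond order is meant the Wiberg bond order in the IAO basis, by charge the IAO charge, at B3LYP-D3(BJ)/def2-SVP. As to their place on the path, the transition state is early in both members.

Begin at the atom that bears the group. The charge on C5 at the transition state of the difluoromethyl member, -0.11 e, is more negative than that at the transition state of the cyanomethyl member, -0.06 e. Then turn to C1, at the other end of the triple bond. The calculation places -0.20 e on C1 at the transition state of the difluoromethyl member and -0.22 e on C1 at the transition state of the cyanomethyl member.

What about the two new bonds themselves, N2-C5 at the group's own carbon and C9-C1 at the other end, and the remaining reacting atoms C9 and N2? The two members are about the same in the C9-C1 distance, the N2-C5 distance, the charge on C9 and the charge on N2, all at the transition state.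

Where does the step end? Each member arrives at its ring product, and the reaction energy in electronic energy between the separate, relaxed molecules of the two sides at ωB97M-V/def2-TZVP//B3LYP-D3(BJ)/def2-SVP in the gas phase for the cyanomethyl member, -56.4 kcal/mol, and that for the difluoromethyl member, -56.4 kcal/mol, are about the same.

One further pair of barriers remains to set beside the first. The barrier in electronic energy above the separated molecules at B3LYP-D3(BJ)/def2-SVP in the gas phase for the difluoromethyl member, 9.5 kcal/mol, is lower than that for the cyanomethyl member, 10.8 kcal/mol.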